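How high is the barrier of this step, and which of the quoted numbers counts as the barrier?

Start with what is drawn: `FC(F)(F)c1ccc(/[CH:3]=[CH:8]/[CH2:2][S:4][C:5]#[N:6])cc1>>FC(F)(F)c1ccc([C@H:3]([N:6]=[C:5]=[S:4])[CH:8]=[CH2:2])cc1`. On the left, the cyano group, C5 and N6, hangs on S4, and S4 sits on the methylene carbon C2. C2 is joined to C8, C8 is double-bonded to C3, and C3 carries a benzene ring with a trifluoromethyl group at the opposite ring position. On the right, N6 sits on the benzylic carbon C3, and the chain N6, C5, S4 ends in sulfur. So N6-C3 forms and S4-C2 breaks. C5-S4 rises to a double bond, C2-C8 rises to a double bond, C5-N6 drops to a double bond, and C8-C3 drops to a single bond. At the transition state the reacting atoms form a ring of six atoms. The step drawn here, read from left to right, is a [3,3]-sigmatropic rearrangement of an allylic cyanate or thiocyanate to an isocyanate or isothiocyanate.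

How high is that saddle point? Does its number move with the kind of energy, with the level of theory, with the medium?

What follows is electronic energy at ωB97M-V/def2-TZVP on geometries from B3LYP-D3(BJ)/def2-SVP in the gas phase, with each barrier counted from the reactant at its lowest located minimum, wherever nothing else is named. The saddle point carries a 26.9 kcal/mol barrier at ωB97M-V/def2-TZVP//B3LYP-D3(BJ)/def2-SVP in the gas phase, in electronic energy, above the reactant at its lowest located minimum. Now take the kinds of energy one at a time. The first stop is a 26.3 kcal/mol barrier at ωB97M-V/def2-TZVP//B3LYP-D3(BJ)/def2-SVP in the gas phase, in electronic energy with zero-point energy, above the reactant at its lowest located minimum. The enthalpy of activation is the difference in enthalpy between the transition state and the reactant, which adds thermal energy and the pressure-volume term to the zero-point-corrected energy. For this step that kind comes to a 25.9 kcal/mol barrier at ωB97M-V/def2-TZVP//B3LYP-D3(BJ)/def2-SVP in the gas phase, in enthalpy, above the reactant at its lowest located minimum. Then free energy enters, with a 27.4 kcal/mol barrier at ωB97M-V/def2-TZVP//B3LYP-D3(BJ)/def2-SVP in the gas phase, in free energy (harmonic, 1 atm), above the reactant at its lowest located minimum. Another treatment of the low modes brings a 26.9 kcal/mol barrier at ωB97M-V/def2-TZVP//B3LYP-D3(BJ)/def2-SVP in the gas phase, in free energy (low modes after Grimme, 1 atm), above the reactant at its lowest located minimum. The standard state comes at the end of this list: the harmonic treatment yields a 27.4 kcal/mol barrier at ωB97M-V/def2-TZVP//B3LYP-D3(BJ)/def2-SVP in the gas phase, in free energy (harmonic, 1 M), above the reactant at its lowest located minimum. The low-mode treatment yields a 26.9 kcal/mol barrier at ωB97M-V/def2-TZVP//B3LYP-D3(BJ)/def2-SVP in the gas phase, in free energy (low modes after Grimme, 1 M), above the reactant at its lowest located minimum.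

Now keep the geometries and change the level of theory. On the geometries optimised at B3LYP-D3(BJ)/def2-SVP, the saddle point's and those of the minima on both sides, the barrier in electronic energy above the reactant at its lowest located minimum in the gas phase comes to 18.4 kcal/mol at B3LYP-D3(BJ)/def2-SVP, 17.8 kcal/mol at B3LYP-D3(BJ)/6-31G(d), 25.6 kcal/mol at M06-2X/6-311+G(d,p), 25.7 kcal/mol at ωB97X-D/def2-SVP and 26.9 kcal/mol at ωB97M-V/def2-TZVP. To begin with, in electronic energy in the gas phase, the change from B3LYP-D3(BJ)/def2-SVP to B3LYP-D3(BJ)/6-31G(d)//B3LYP-D3(BJ)/def2-SVP moves the barrier, counted from the reactant at its lowest located minimum, by 0.6 kcal/mol: the two values count as about the same. Next, in electronic energy in the gas phase, the change from B3LYP-D3(BJ)/def2-SVP to M06-2X/6-311+G(d,p)//B3LYP-D3(BJ)/def2-SVP raises the barrier, counted from the reactant at its lowest located minimum, by 7.2 kcal/mol. Likewise, in electronic energy in the gas phase, the change from B3LYP-D3(BJ)/def2-SVP to ωB97X-D/def2-SVP//B3LYP-D3(BJ)/def2-SVP raises the barrier, counted from the reactant at its lowest located minimum, by 7.3 kcal/mol.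

The medium is the remaining thing to vary. For toluene, at B3LYP-D3(BJ)/def2-SVP, in electronic energy, a conductor-like polarizable continuum model of toluene in place of the gas phase moves the barrier, counted from the reactant at its lowest located minimum, by 0.2 kcal/mol: the two values count as about the same. Again for toluene, at B3LYP-D3(BJ)/def2-SVP, in electronic energy, the SMD (solvation model based on density) continuum model of toluene in place of the gas phase moves the barrier, counted from the reactant at its lowest located minimum, by 0.4 kcal/mol: the two values count as about the same. For acetonitrile, at B3LYP-D3(BJ)/def2-SVP, in electronic energy, a conductor-like polarizable continuum model of acetonitrile in place of the gas phase moves the barrier, counted from the reactant at its lowest located minimum, by 0.4 kcal/mol: the two values count as about the same. Again for acetonitrile, at B3LYP-D3(BJ)/def2-SVP, in electronic energy, the SMD (solvation model based on density) continuum model of acetonitrile in place of the gas phase moves the barrier, counted from the reactant at its lowest located minimum, by 0.5 kcal/mol: the two values count as about the same.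

And where does the step lead? The path ends with a reaction energy of -6.0 kcal/mol at B3LYP-D3(BJ)/def2-SVP in the gas phase, in electronic energy, between the minima at the two ends of the path. The same path shows a reaction energy of -0.3 kcal/mol at ωB97M-V/def2-TZVP//B3LYP-D3(BJ)/def2-SVP in the gas phase, in electronic energy, between the minima at the two ends of the path.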